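Trace the step `O=[N+]([O-])c1c[c:9](=[O:2])[nH:8]o1.[OH2:6]>>O=[N+]([O-])c1c[c:9]([OH:2])[n:8]o1.[OH2:6]` along its path, and state where the transition state lies and in what sequence the bonds change.

Two bonds have to be made, H8-O6 and O2-H6, and two have to be broken, H8-N8 and O6-H6. The reactant on the left, `[O:2]=[c:9]1cc([N+](=O)[O-])o[nH:8]1`, has a ring of five atoms that carries a nitro group on one carbon and, on C9, the exocyclic oxygen O2 joined by a double bond. N8, the ring nitrogen next to C9, bears H8. N8 and O2 are both joined to C9. The second partner, `[OH2:6]`, holds H6 on its O6. On the right, the former H8 stands on O6, the former H6 stands on O2, and N8 bears no hydrogen: `O=[N+]([O-])c1c[c:9]([OH:2])[n:8]o1` is the ring with a hydroxyl group on C9, and `[OH2:6]` is again a water molecule. O6 stays in that molecule throughout: it receives H8 and gives up H6. C9-O2 drops to a single bond, and C9-N8 gains double-bond character.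

As drawn, from left to right, this step is a tautomerisation by a 1,3-proton shift over one relay molecule.

Energies and bond orders come next. Unless something else is named, an energy here is an electronic energy at B3LYP-D3(BJ)/ma-def2-SVP (with p functions on hydrogen) in a conductor-like polarizable continuum model of water and a barrier is counted from the complex of the two partners; the geometries were optimised in that medium too. The bond orders are of Wiberg's kind, in the IAO basis.

The atoms to watch are H8, moving between N8 and O6, and H6, moving between O6 and O2. At 2% of the stretch of the path in which the bonds change, the electronic energy at B3LYP-D3(BJ)/ma-def2-SVP (with p functions on hydrogen) in a conductor-like polarizable continuum model of water is 2.1 kcal/mol above the complex of the two partners, with H8-O6 at 1.75 Å (bond order 0.09), O2-H6 at 1.78 Å (0.10), H8-N8 at 1.03 Å (0.77), O6-H6 at 0.99 Å (0.77).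

Where does the transition state lie? The transition state comes at 37% of the stretch of the path in which the bonds change. The climb to it comes out as an 11.7 kcal/mol barrier at B3LYP-D3(BJ)/ma-def2-SVP (with p functions on hydrogen) in a conductor-like polarizable continuum model of water, in electronic energy, above the complex of the two partners. Beside it stands a 12.6 kcal/mol barrier at ωB97M-V/def2-TZVP//B3LYP-D3(BJ)/ma-def2-SVP (with p functions on hydrogen) in a conductor-like polarizable continuum model of water, in electronic energy, above the complex of the two partners.

How far have the bond changes come there? Judged by how far the bond changes have come at the transition state, 37% on average (under 40% early, over 60% late), the transition state is early; the per cent of the stretch says where it lies on the way, which is another measure.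

Which of the bonds to H8 and H6 has come further at that point? H8-O6 and H8-N8 are about equally far along at the transition state, and H8-N8 is further along than O2-H6 at the transition state.

Do the bonds change together or one after the other? Along the path H8-N8 changes before O2-H6, and along the path O6-H6 lags behind H8-O6. Along the path O2-H6 and O6-H6 change together. For the two bonds at H8, H8-O6 reaches half of its change at 35% of the stretch of the path in which the bonds change, and H8-N8 reaches half of its change at 35% of that stretch. For the two bonds at H6, O2-H6 reaches half of its change at 60% of that stretch, and O6-H6 reaches half of its change at 60% of that stretch. Along the path the bonds change in one stage.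

Read the same four bonds again, with N8 and O2 as the atoms to watch. At 93% of the stretch of the path in which the bonds change, the electronic energy at B3LYP-D3(BJ)/ma-def2-SVP (with p functions on hydrogen) in a conductor-like polarizable continuum model of water is 0.5 kcal/mol below the complex of the two partners, with H8-O6 at 0.98 Å (bond order 0.76), O2-H6 at 1.01 Å (0.68), H8-N8 at 1.80 Å (0.11), O6-H6 at 1.61 Å (0.17).

The path goes on beyond the point at 93% of that stretch: the energy there is still 3.3 kcal/mol above the minimum at the product end of the path. The step has a reaction energy of -3.8 kcal/mol at B3LYP-D3(BJ)/ma-def2-SVP (with p functions on hydrogen) in a conductor-like polarizable continuum model of water, in electronic energy, between the minima at the two ends of the path.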